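Which atoms join up in this step, and what sits on each of them?

Start with the drawing: `[CH:7]#[N+:5][NH-:8].CC(C)O[CH:4]=[CH2:6]>>CC(C)O[C@H:4]1[CH:7]=[N:5][NH:8][CH2:6]1`. An isopropoxy group sits on C4, two hydrogens on C6, one hydrogen on C7 and one hydrogen on N8. As drawn, from left to right, this step is a 1,3-dipolar cycloaddition of a nitrile imine to an alkene. On the left, `[CH:7]#[N+:5][NH-:8]` carries a formal positive charge on N5 and a formal negative charge on N8, and `[CH2:6]=[CH:4]OC(C)C` is an isopropyl ether with a double bond between C4 and C6. On the right stands one molecule, `CC(C)O[C@H:4]1[CH:7]=[N:5][NH:8][CH2:6]1`, a five-membered ring of C4, C7, N5, N8 and C6 with both formal charges gone. The new bonds are C7-C4 and N8-C6. C4-C6 drops to a single bond, and C7-N5, drawn triple on the left, is drawn double on the right. C4 is drawn with a defined configuration in the product, its four substituents being the isopropoxy oxygen, one hydrogen, C7 and C6.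

The geometries come from B3LYP-D3(BJ)/def2-SVP and stay the same at both levels; electronic energies in the gas phase are used throughout; a reaction energy is the difference between the separate, relaxed molecules of the two sides. For this step the calculation gives a reaction energy of -59.1 kcal/mol at M06-2X/def2-TZVP and of -62.3 kcal/mol at ωB97M-V/def2-TZVP: the reaction energy shifts by -3.2 kcal/mol. Among the 323 steps counted for this class, shifts run from -4.1 kcal/mol to -2.9 kcal/mol in eight cases of ten, with a median of -3.4 kcal/mol; among those counted, this step lies inside that span. For a further step of this class, the reaction energy at ωB97M-V/def2-TZVP is estimated as the one at M06-2X/def2-TZVP less 3.4 kcal/mol, give or take 0.7 kcal/mol, that span's farthest reach from its median; such a margin covers the move from one level to the other and says nothing of the error left at the second. On this step: -59.1 kcal/mol less 3.4 kcal/mol gives -62.5 kcal/mol, against -62.3 kcal/mol at ωB97M-V/def2-TZVP, a gap of 0.2 kcal/mol, inside the margin.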